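A: Take `C[SiH:7](C)[O:2]/[CH:6]=[CH:1]\[C:8](c1ccc([N+](=O)[O-])cc1)=[O:4]>>C[SiH:7](C)[O:4]/[C:8](c1ccc([N+](=O)[O-])cc1)=[CH:1]\[CH:6]=[O:2]`. O4-Si7 has to form and O2-Si7 has to break: one bond made, one bond lost.

B: What does the silicon carry with it?

A: Si7 bears two methyl groups and a hydrogen, and all three stay on it. The whole group passes from O2 to O4.

B: And the carbon chain between the two oxygens?

A: The chain runs O2, C6, C1, C8, O4. In the reactant C1-C6 and O4-C8 are the double bonds, and C6-O2 and C8-C1 are single.

B: And in the product?

A: C8-C1 rises to a double bond and C6-O2 rises to a double bond. O4-C8 drops to a single bond and C1-C6 drops to a single bond.

B: So all four bonds of that chain change order?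

A: Yes, each of the four: the single bonds become double and the double bonds become single.

B: What does each end of the chain turn into?

A: C8 holds the para-nitrophenyl group on both sides of the arrow. It begins as a ketone carbon and ends as an alkene carbon bearing the silyloxy oxygen O4. C6 carries a hydrogen, begins as an alkene carbon bearing O2 and ends as the aldehyde carbon.

B: What does the drawn double-bond geometry say?

A: As drawn, O2 and C8 stand on the same side of C1-C6 in the reactant, and O4 and C6 stand on the same side of C8-C1 in the product.

B: Does anything happen on the aryl ring?

A: Nothing: the ring and its nitro group keep every bond they started with.

B: Count the kinds of bond along the reacting stretch.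

A: Each side has one silicon-oxygen bond, one carbon-oxygen single bond, one carbon-oxygen double bond, one carbon-carbon double bond and one carbon-carbon single bond.

B: No structure was relaxed in a solvent: each number there rests on single points at the gas-phase geometries and is set against the gas phase; energies are electronic, at B3LYP-D3(BJ)/def2-SVP, the barrier counted from the minimum at the reactant end of the path; 0.5 kcal/mol or less counts as about the same.

A: For the transfer of silicon from O2 to O4 the calculation finds a barrier of 8.0 kcal/mol in the gas phase.

B: The conductor-like model lowers the barrier by 0.7 kcal/mol in acetonitrile and lowers it by 0.4 kcal/mol in toluene: the second counts as about the same as in the gas phase.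

A: SMD lowers the barrier by 0.9 kcal/mol in acetonitrile and lowers it by 0.4 kcal/mol in toluene: the second counts as about the same as in the gas phase.

B: For each solvent the two continuum models, the conductor-like one and SMD, give barriers within 0.5 kcal/mol of each other.

A: Charges are IAO charges.

B: As drawn, the labelled atoms are the silicon Si7, the oxygens O2 and O4, and the carbons C1, C6 and C8; O4-Si7 forms, O2-Si7 breaks, C8-C1 rises to a double bond, C6-O2 rises to a double bond, O4-C8 drops to a single bond and C1-C6 drops to a single bond.

A: The labelled atoms bear about as much charge, whatever its sign, at the transition state as at the reactant end of the path.

B: Take 100 steps computed alike whose labelled atoms bear about as much charge, signs aside, at the transition state: acetonitrile in the conductor-like model lowers the barrier in 46 of them, leaves it about the same in 36 and raises it in 18; this step is among the 46 with the lower barrier; in SMD acetonitrile lowers this step's barrier.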